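For the step `CC(=O)OC[c:9]1[n:8][n:1][n:4](-c2ccccc2)[n:3]1>>CC(=O)OC[C:9]#[N+:3][N-:4]c1ccccc1.[N:8]#[N:1]`, how high is the barrier, how long are the two breaking bonds at the transition state, and what does that transition state look like?

The forecaster could see the structures, the bonds that change, the level and the medium, but it could see no number of the calculation. The step drawn here, read from left to right, is a loss of dinitrogen from a 2,5-disubstituted tetrazole to a nitrile imine.

The reactant `CC(=O)OC[c:9]1[n:8][n:1][n:4](-c2ccccc2)[n:3]1` has a central ring of five atoms, one carbon and four nitrogens. The ring carbon is C9, and it bears the acetoxymethyl group. Going round the ring from C9, the atoms are N8, N1, N4 and N3, and N4 bears the phenyl group. Two ring bonds break, C9-N8 and N4-N1. N8 and N1 leave as `[N:8]#[N:1]`, and N1-N8 rises to a triple bond. C9, N3 and N4 stay joined in `CC(=O)OC[C:9]#[N+:3][N-:4]c1ccccc1`, where C9-N3 rises to a triple bond, N3 has the formal positive charge and N4 the formal negative charge.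

The forecaster reasoned that the intact ring would be a stable starting point and that the nitrile imine would be a high-energy dipole. It reasoned that dinitrogen would be an excellent leaving fragment, but it judged that this would offset only part of that cost. The phenyl group on N4 should help by spreading the negative charge developing on that nitrogen. The acetoxymethyl group on C9 was thought to neither stabilise nor greatly destabilise the forming nitrile carbon. It concluded that these terms should fix a figure for the barrier.

The forecaster argued that the cleavage of N4-N1 would be driven by the stabilisation gained as N1-N8 became a triple bond. It argued that C9 would have to rehybridise toward a nitrile-like carbon. It expected N4-N1 to stretch less than C9-N8, and it expected both to end beyond their ring values. The forecaster reasoned that an endothermic step should push the transition state toward the product. It reasoned as well that the partly intact bonds would keep it short of a separated pair, and it concluded that the transition state would be central.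

Now the calculation, starting with the geometry of the opening ring. The reactant has a C9-N8 distance of 1.36 Å at the reactant end of the path. The optimised transition state has a C9-N8 distance of 1.76 Å at the transition state. The forecast of 2.10 Å for C9-N8 is 0.34 Å longer than the calculated value.

The other breaking bond comes next. The ring starts out with an N4-N1 distance of 1.33 Å at the reactant end of the path. In the saddle structure the calculation places an N4-N1 distance of 2.26 Å at the transition state. The forecast of 1.92 Å for N4-N1 is 0.34 Å shorter than the calculated value.

This structure is a saddle point with a single imaginary frequency of 444i cm-1. Of the stretching of the two breaking bonds in the imaginary mode, C9-N8 makes up 93%, and of the stretching of the two breaking bonds in the imaginary mode, N4-N1 makes up 7%.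

For the electronic side of the step, charges are IAO charges and bond orders are Wiberg bond orders in the IAO basis, at B3LYP-D3(BJ)/def2-SVP. How far have the bonds come at this point? The bond order of C9-N8 at the transition state, 0.54, is larger than that of N4-N1, 0.27. The two bonds that end as triple bonds carry a bond order of 1.81 for C9-N3 at the transition state and a bond order of 2.55 for N1-N8. C9-N8 stands at 60% of its change in bond order, and N4-N1 stands at 79% of its change in bond order. The two breaking bonds have made 69% of their change in bond order on average, with a synchronicity of 0.86 at the transition state. The blind forecast that the transition state would be central does not hold: this is a late transition state. As to the sequence, along the path N4-N1 changes before C9-N8. The path runs in two stages through a single transition state, with no minimum between them.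

The charges can be read atom by atom between the two ends of this stretch of path. The ring carbon carries 0.17 e on C9 at the reactant end of the path, then 0.07 e on C9 at the transition state. The atom bearing the phenyl group has 0.16 e on N4 at the reactant end of the path, then -0.17 e on N4 at the transition state. One atom of the departing pair has -0.20 e on N8 at the reactant end of the path, then -0.03 e on N8 at the transition state. Its partner has -0.10 e on N1 at the reactant end of the path, then -0.02 e on N1 at the transition state.

The height of the climb remains. For the energies, energies are given in electronic energy with zero-point energy at ωB97X-D/def2-TZVP//B3LYP-D3(BJ)/def2-SVP in the gas phase, unless something else is named, and a barrier is counted from the reactant at its lowest located minimum. The step as a whole comes with a reaction energy of 14.4 kcal/mol in electronic energy with zero-point energy between the separate, relaxed molecules of the two sides at ωB97X-D/def2-TZVP//B3LYP-D3(BJ)/def2-SVP in the gas phase. What does a continuum medium do to the climb? Going from the gas phase to the SMD (solvation model based on density) continuum model of acetonitrile at B3LYP-D3(BJ)/def2-SVP, in electronic energy, raises the barrier, counted from the reactant at its lowest located minimum, by 2.7 kcal/mol. Going from the gas phase to the SMD (solvation model based on density) continuum model of toluene at B3LYP-D3(BJ)/def2-SVP, in electronic energy, raises the barrier, counted from the reactant at its lowest located minimum, by 1.5 kcal/mol. And the barrier itself? Keeping the structures of the saddle point and of the minima on both sides as B3LYP-D3(BJ)/def2-SVP gave them, the barrier in electronic energy with zero-point energy above the reactant at its lowest located minimum in the gas phase is 34.4 kcal/mol at B3LYP-D3(BJ)/def2-SVP, 33.9 kcal/mol at B3LYP-D3(BJ)/6-31G(d), 30.8 kcal/mol at B3LYP-D3(BJ)/def2-TZVP, 43.1 kcal/mol at PBE0-D3(BJ)/def2-SVP and 42.3 kcal/mol at ωB97X-D/def2-TZVP. The blind forecast of 38.0 kcal/mol for the barrier in electronic energy with zero-point energy above the reactant at its lowest located minimum at ωB97X-D/def2-TZVP//B3LYP-D3(BJ)/def2-SVP in the gas phase lies 4.3 kcal/mol under the calculated value.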